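Student: Which bonds have to be made and broken in this step, and between which named atoms?

Tutor: The labels on the drawing name them: `C/[C:4]([CH3:9])=[C:3](\C#N)[CH:2]=[O:6]>>C[C:4](=[CH2:9])/[C:3](C#N)=[CH:2]\[OH:6]`. The step drawn here, read from left to right, is a [1,5] sigmatropic shift of hydrogen from a methyl group, cis to the carbonyl group, to the oxygen of an enone or enal, giving a dienol.

The bond to make is H9-O6, and the bond to break is H9-C9. On the left stands an enal. C2 is its aldehyde carbon, doubly bonded to O6 and bearing one hydrogen. C2 is joined to C3, which carries the cyano group and a double bond to C4. C4 carries two methyl groups, and C9 is the carbon of one of them. On the right stands the dienol. O6 is a hydroxyl oxygen on C2, and C4 bears C9 as a methylene end beside a methyl group. C2-O6 drops to a single bond, and C3-C2 rises to a double bond. C4-C3 drops to a single bond, and C9-C4 rises to a double bond.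

A reaction energy is the difference between the reactant and the product, each at its lowest located minimum; the energies are electronic, in the gas phase; only the level of the energy changes: the geometries are those of B3LYP-D3(BJ)/def2-SVP. At M06-2X/def2-TZVP this step's reaction energy is 6.6 kcal/mol; at ωB97M-V/def2-TZVP it is 8.3 kcal/mol; the shift is +1.7 kcal/mol. Within the class, over 153 counted steps, the median shift is +1.8 kcal/mol, with eight of ten between +1.5 kcal/mol and +2.0 kcal/mol; this step is among those counted and lies inside that span. As to a further step of the class, the estimate of the reaction energy at ωB97M-V/def2-TZVP is the value at M06-2X/def2-TZVP plus 1.8 kcal/mol, give or take 0.3 kcal/mol, as far as that span reaches from the median; it is the shift's spread that the margin measures: how near either level comes to the true value is another matter. Worked on this step, 6.6 kcal/mol plus 1.8 kcal/mol makes 8.4 kcal/mol, where ωB97M-V/def2-TZVP gives 8.3 kcal/mol, 0.1 kcal/mol away, inside the margin.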